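The step to read is `C[C:7](C)=[C:3]=O.CC[C:9]#[C:5]C>>CC[C:9]1=[C:5](C)[C:3](=O)[C:7]1(C)C`. C7 carries two methyl groups and is doubly bonded to C3, and C3 is doubly bonded in turn to the oxygen. On the other partner, C5 bears a methyl group and C9 an ethyl group, and a triple bond joins these two carbons.

As drawn, from left to right, this step is a [2+2] cycloaddition of a ketene with an alkyne to a cyclobutenone.

Which bonds have to change? Two bonds form, C7-C9 and C3-C5. C7-C3 drops to a single bond, and C5-C9, a triple bond in the reactant, is drawn double in the product. The product is drawn with a four-membered ring.

Where do the geometries come from? The saddle point and the minima on both sides were optimised at B3LYP-D3(BJ)/def2-SVP, and every other level here is a single point on those geometries. Unless something else is named, an energy here is an electronic energy at B3LYP-D3(BJ)/def2-SVP in the gas phase, and a barrier is counted from the separated molecules.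

How high is the saddle point at the geometry's own level? The calculation arrives at a 16.9 kcal/mol barrier in electronic energy above the separated molecules at B3LYP-D3(BJ)/def2-SVP in the gas phase. For the two ends of the step, the same level yields a reaction energy in electronic energy between the separate, relaxed molecules of the two sides at B3LYP-D3(BJ)/def2-SVP in the gas phase that comes to -45.9 kcal/mol.

What do the other levels give? The next one keeps the basis set and carries no dispersion term. On the same geometries, the single points come to a 25.2 kcal/mol barrier in electronic energy above the separated molecules at B3LYP/def2-SVP//B3LYP-D3(BJ)/def2-SVP in the gas phase. For the two ends of the step, they yield a reaction energy in electronic energy between the separate, relaxed molecules of the two sides at B3LYP/def2-SVP//B3LYP-D3(BJ)/def2-SVP in the gas phase that comes to -38.0 kcal/mol.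

What is the size of the dispersion term at the saddle point? At B3LYP-D3(BJ)/def2-SVP, in electronic energy, the D3(BJ) dispersion term lowers the barrier, counted from the separated molecules, by 8.3 kcal/mol.

One basis set remains. The last level has the same functional, again with no dispersion term, and a different basis set. Its single points put the saddle point at a 23.3 kcal/mol barrier in electronic energy above the separated molecules at B3LYP/6-31G(d)//B3LYP-D3(BJ)/def2-SVP in the gas phase. The two ends of the step stand at a reaction energy in electronic energy between the separate, relaxed molecules of the two sides at B3LYP/6-31G(d)//B3LYP-D3(BJ)/def2-SVP in the gas phase that comes to -39.2 kcal/mol.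

How large is the shift against the geometry's own level? Going from B3LYP-D3(BJ)/def2-SVP to B3LYP/6-31G(d)//B3LYP-D3(BJ)/def2-SVP, in electronic energy in the gas phase, raises the barrier, counted from the separated molecules, by 6.4 kcal/mol.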